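Three bonds change places in `[H]/N=[N:4]\[O:8][CH2:7]/[CH:3]=N/[H]>>[O:8]=[CH2:7].[H]/N=[N:4]/[CH:3]=N/[H]`. As drawn, the reactant is a chain in which a diazene group is joined through oxygen to a methylene carbon, which in turn carries an aldimine group. C3-N4 forms, C7-C3 breaks and O8-N4 breaks; formaldehyde leaves, and the imine carbon is bonded to the diazene nitrogen. The reacting atoms form a ring of four atoms at the transition state. For the formaldehyde and its partner, at the product end of the path the product molecules lie side by side in one complex.

The Wiberg bond orders (IAO basis, at B3LYP-D3(BJ)/def2-SVP) of the bonds that change, each at the reactant end of the path, at the transition state and at the product end: C3-N4 0.00, 0.39, 1.03; C7-C3 0.99, 0.53, 0.00; O8-N4 1.00, 0.33, 0.05; C7-O8 0.94, 1.41, 1.86. O8-N4 is the link between the ether oxygen and the inner nitrogen of the diazene group, and C3-N4 joins that same nitrogen to the imine carbon; at the transition state O8-N4, which breaks, has gone through 71% of its change in bond order, the most among the bonds that form or break, and C3-N4, which forms, through 38%, the least. C7-C3 is the carbon-carbon bond between the methylene group and the imine carbon, and in the mode that belongs to the single imaginary frequency of 643i cm-1 at the transition state, C7-C3 has the largest share of the stretching of the three forming and breaking bonds: 70%.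

Again reactant end, transition state, product end of the path: the labelled atoms' IAO charges, at B3LYP-D3(BJ)/def2-SVP, in e: C3 0.04, 0.05, 0.13; C7 -0.06, 0.04, 0.14; O8 -0.30, -0.43, -0.41; N4 0.08, 0.06, -0.10. O8 is the oxygen of the chain, placed between the methylene carbon and the diazene nitrogen, and it ends as the carbonyl oxygen of formaldehyde; the largest shift toward negative charge among the labelled atoms on the way to the transition state is O8's: 0.13 e. The larger part of the shift in charge on the labelled atoms takes place after the transition state. Reactant end of the path, transition state, product end: in that order, the sum of the Wiberg orders of the changing bonds that end at one atom: O8 (O8-N4 and C7-O8): 1.94, 1.74, 1.91, the transition state's the lowest of the three.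

For the four-membered exchange of bonds around C3, N4, O8 and C7 the calculation gives a barrier in electronic energy above the minimum at the reactant end of the path at ωB97M-V/def2-TZVP//B3LYP-D3(BJ)/def2-SVP in the gas phase that comes to 71.4 kcal/mol.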